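Start with what the forecaster could see, and what it could not. It could not see a single number from the calculation: no energy, no length, no charge. It did see the structures, the bonds that change, the level and the medium. You get the same drawing: `COC(=O)[c:2]1c(=O)o[cH:6][cH:5][cH:8]1.c1coc([CH:3]=[CH2:4])n1>>COC(=O)[C@:2]12C(=O)O[C@H:6]([CH:5]=[CH:8]1)[CH2:4][C@@H:3]2c1ncco1`. As drawn, from left to right, this step is a Diels-Alder reaction of a 2-pyrone with an alkene. To name the players, partner A is `COC(=O)[c:2]1[cH:8][cH:5][cH:6]oc1=O`, which bears C2, C5, C6 and C8, and partner B is `[CH2:4]=[CH:3]c1ncco1`, which bears C3 and C4.

Read partner A first. Its ring has six atoms, five carbons and one oxygen. C2 carries the ester group and is bonded to the lactone carbonyl carbon, and C6 is bonded to the ring oxygen. Now partner B: a vinyl group on an oxazole ring, with C3 carrying the ring and C4 as the methylene end.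

Which bonds must change? Two bonds form, C2-C3 and C6-C4. C2-C8, C5-C6 and C3-C4 each drop to a single bond, and C8-C5 rises to a double bond. What do you get? A bicycle with C2 and C6 as bridgeheads and three bridges of two atoms each: the lactone unit, C8 and C5, and the two carbons from partner B.

So what should the saddle point look like? The forecaster reasoned that the lactone carbonyl and the ester group on C2 would leave the ring electron-poor. It reasoned that C6 would be the most electrophilic end of the ring. It expected the unsubstituted C4 to be the nucleophilic end of the vinyl group. The C6-C4 contact should therefore be the tighter one. The forecaster expected C2-C3 to be the looser contact, since that bond would join two substituted carbons. What about the cost? The forecaster argued that the ring would pay for its lost conjugation and for the pyramidalizing of C2. It expected the match between the partners and the two new sigma bonds to hold the barrier in check. The forecaster weighed the two contacts together, and it concluded that the transition state would be central.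

Now open the calculation. The optimised structure has a single imaginary frequency of 536i cm-1, and the path has a single stage.

Take the new bond at the ester-bearing carbon: the geometry has a C2-C3 distance of 2.56 Å at the transition state. The forecast of 2.50 Å for C2-C3 came out 0.06 Å too short, which counts as a hit. At the other end of the ring you find a C6-C4 distance of 1.97 Å. The forecast of 2.10 Å for C6-C4 came out 0.13 Å too long, which counts as a hit. For scale, take a C2-C3 distance of 1.59 Å at the product end of the path and a C6-C4 distance of 1.54 Å.

What does it cost to reach this geometry? Energies are given in electronic energy at ωB97M-V/def2-TZVP//B3LYP-D3(BJ)/def2-SVP in the gas phase, unless something else is named, and a barrier is counted from the complex of the two partners. Deforming the two partners is the first item. The electronic distortion energy of partner A at B3LYP-D3(BJ)/def2-SVP in the gas phase, 22.0 kcal/mol, is larger than that of partner B, 10.5 kcal/mol. Set against it stands an electronic interaction energy of -23.9 kcal/mol between the two distorted partners at the transition state at B3LYP-D3(BJ)/def2-SVP in the gas phase. How high is the climb, then? One figure from the calculation is an 8.7 kcal/mol barrier in electronic energy above the separated molecules at B3LYP-D3(BJ)/def2-SVP in the gas phase. The second figure is a 22.7 kcal/mol barrier in electronic energy above the complex of the two partners at ωB97M-V/def2-TZVP//B3LYP-D3(BJ)/def2-SVP in the gas phase. The blind forecast of 22.0 kcal/mol for the barrier in electronic energy above the complex of the two partners at ωB97M-V/def2-TZVP//B3LYP-D3(BJ)/def2-SVP in the gas phase came out 0.7 kcal/mol too low, which counts as a hit. Past the saddle point lies a reaction energy in electronic energy between the minima at the two ends of the path at ωB97M-V/def2-TZVP//B3LYP-D3(BJ)/def2-SVP in the gas phase that comes to -22.5 kcal/mol.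

Turn now to the electrons. Which pair of frontier orbitals lies closer? The gap from the HOMO of partner B to the LUMO of partner A at B3LYP-D3(BJ)/def2-SVP, 3.9 eV, is smaller than the gap from the HOMO of partner A to the LUMO of partner B at B3LYP-D3(BJ)/def2-SVP, 5.6 eV. Two further measures come in here. By bond order is meant the Wiberg bond order in the IAO basis, by charge the IAO charge, at B3LYP-D3(BJ)/def2-SVP. Where has the charge gone? Partner B has given up 0.07 e of charge at the transition state, and partner A has taken up 0.07 e of charge at the transition state.

How far has each new bond come? The bond order of C6-C4 at the transition state, 0.51, is larger than that of C2-C3, 0.21. Look at the ring as well, where you read C8-C5 with a bond order of 1.49 at the transition state, C2-C8 with a bond order of 1.36 and C5-C6 with a bond order of 1.27. The vinyl group shows C3-C4 with a bond order of 1.40. C2-C3 has covered 23% of the way to its product bond order, and C6-C4 has covered 52% of the way to its product bond order. The two forming bonds have made 37% of their change in bond order on average. And the motion across the saddle point? Of the stretching of the two forming bonds in the imaginary mode, C6-C4 makes up 89%. What, finally, of the look of the transition state as a whole? The blind forecast that the transition state would be central does not hold: the saddle point is early.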